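The first thing to catch the eye in this pair of structures is which atom holds the allyl unit on each side: `COC(OC)[C:8](=[CH2:7])[CH2:4][O:1][C:3](OC)=[S:9]>>COC(OC)[C:8]([CH2:7][S:9][C:3](OC)=[O:1])=[CH2:4]`. On the left C4 is bonded to O1, and C3 carries O1, a methoxy group and a double bond to S9. C8 carries the dimethoxymethyl group and a double bond to C7. On the right C7 is bonded to S9, C3 carries a double bond to O1, and the double bond at C8 runs to C4. So S9-C7 forms and O1-C4 breaks in the same step. C3-O1 rises to a double bond and S9-C3 drops to a single bond. C4-C8 rises to a double bond and C8-C7 drops to a single bond.

As drawn, from left to right, this step is a concerted [3,3] rearrangement of an O-allylic thiono compound to the S-allylic thiolo compound.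

The forecaster reasoned that the step would trade a weak carbon-sulfur double bond for a strong carbon-oxygen double bond. It concluded that the step would run strongly downhill. It reasoned that so much downhill drive would make the transition state early, closer to the reactant than to the product. The breaking O1-C4 bond should then be only moderately stretched. The forming S9-C7 contact should still be long, well beyond a normal carbon-sulfur single bond. The forecaster argued that the large, soft sulfur atom and the early character would both keep that contact long. For the barrier, the forecaster assumed that rearrangements of this kind would need only mild heating. It reasoned that the ordered cyclic transition state would carry an entropic cost. It also thought that the methoxy group on C3 would lower the barrier somewhat by stabilising the developing carbonyl. The forecaster concluded with a figure for the barrier, a length for each of the two bonds and an early transition state.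

Take the bond that breaks. The path starts from an O1-C4 distance of 1.45 Å at the reactant end of the path and reaches an O1-C4 distance of 1.92 Å at the transition state. The forecast of 2.08 Å for O1-C4 came out 0.16 Å too long.

The new bond is the other half of the job. The optimised path finishes with an S9-C7 distance of 1.84 Å at the product end of the path and passes through an S9-C7 distance of 2.60 Å at the transition state. The forecast of 2.52 Å for S9-C7 came out 0.08 Å too short, which counts as a hit.

Distances give only part of the look of the saddle point, so bond orders come in here. Charges are IAO charges and bond orders are Wiberg bond orders in the IAO basis, at B3LYP-D3(BJ)/def2-SVP. For the two bonds in question the structure has O1-C4 with a bond order of 0.41 at the transition state and S9-C7 with a bond order of 0.29. Around C3 it has C3-O1 with a bond order of 1.41 and S9-C3 with a bond order of 1.34. Around C8 it has C4-C8 with a bond order of 1.33 and C8-C7 with a bond order of 1.54. As a share of the whole change, O1-C4 has made 54% of its change in bond order, while S9-C7 has made 29% of its change in bond order. The two forming and breaking bonds have made 42% of their change in bond order on average. The blind forecast that the transition state would be early does not hold: the saddle point is central. O1-C4 is further along than S9-C7 at the transition state, and along the path O1-C4 changes before S9-C7. The path has a single stage. The six reacting atoms form a ring at the transition state, and the calculation has it as a chair.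

Two heteroatoms can be followed along the path. The oxygen goes from O1 with a charge of -0.30 e at the reactant end of the path to O1 with a charge of -0.41 e at the transition state. The sulfur goes from S9 with a charge of -0.22 e at the reactant end of the path to S9 with a charge of -0.22 e at the transition state.

Energies are the last question. The level is PBE0-D3(BJ)/def2-SVP//B3LYP-D3(BJ)/def2-SVP in the gas phase and the energies are given in free energy (harmonic, 1 atm), unless something else is named; a barrier is counted from the reactant at its lowest located minimum. For the step as a whole the calculation has a reaction energy in free energy (harmonic, 1 atm) between the separate, relaxed molecules of the two sides at PBE0-D3(BJ)/def2-SVP//B3LYP-D3(BJ)/def2-SVP in the gas phase that comes to -14.6 kcal/mol. The surrounding medium gets a look as well. Going from the gas phase to the SMD (solvation model based on density) continuum model of acetonitrile at B3LYP-D3(BJ)/def2-SVP, in electronic energy, lowers the barrier, counted from the reactant at its lowest located minimum, by 1.5 kcal/mol. Going from the gas phase to the SMD (solvation model based on density) continuum model of toluene at B3LYP-D3(BJ)/def2-SVP, in electronic energy, moves the barrier, counted from the reactant at its lowest located minimum, by 0.7 kcal/mol, which counts as about the same. Now the climb itself, method by method. On the geometries optimised at B3LYP-D3(BJ)/def2-SVP, the saddle point's and those of the minima on both sides, the barrier in free energy (harmonic, 1 atm) above the reactant at its lowest located minimum in the gas phase comes to 24.0 kcal/mol at B3LYP-D3(BJ)/def2-SVP, 23.0 kcal/mol at B3LYP-D3(BJ)/def2-TZVP, 30.6 kcal/mol at M06-2X/6-31G(d), 29.5 kcal/mol at ωB97M-V/def2-TZVP and 27.3 kcal/mol at PBE0-D3(BJ)/def2-SVP. The blind forecast of 26.0 kcal/mol for the barrier in free energy (harmonic, 1 atm) above the reactant at its lowest located minimum at PBE0-D3(BJ)/def2-SVP//B3LYP-D3(BJ)/def2-SVP in the gas phase came out 1.3 kcal/mol too low, which counts as a hit.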